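The forecaster in this case saw the structures, the bonds that change, the level, the medium and what was asked; it saw no number of the calculation. The step is drawn as `c1c(S(=O)(NC([C@H]2[C@H]3[C@@H]([C@@H]([C@@H]([C@H]2[C@]([O-:7])(OC)[NH+:4]2CCCC2)C3)O)O)=O)=O)ccc(C)c1.[nH:10]1cccc[c:6]1=[O:5]>>O[C@H]1[C@@H]2[C@H](C(NS(=O)(c3ccc(C)cc3)=O)=O)[C@H]([C@@]([N:4]3CCCC3)(OC)[OH:7])[C@H]([C@H]1O)C2.[OH:5][c:6]1[n:10]cccc1`. The change drawn is a proton relay via 2-pyridone that turns a zwitterionic tetrahedral adduct into the neutral form.

Read off the drawing, the substrate has a central carbon that carries a methoxy group, O7 and N4. N4 bears a positive formal charge and H4, and it belongs to a five-membered ring. O7 bears a negative formal charge. The same central carbon is joined to a bicyclic carbon frame with two hydroxyl groups and a tosyl-substituted amide, and none of the bonds that change lies in that frame. In the pyridone, H10 stands on N10, and O5 is the carbonyl oxygen on C6. The two bonds that form are O7-H10 and H4-O5, and the two that break are N4-H4 and N10-H10. In the products, O5 carries the former H4 and O5-C6 becomes a single bond.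

The forecaster reasoned that separated charges on atoms bonded to the same carbon should be very unfavourable. It expected the collapse of that charge pair to release a great deal of energy, even after paying for the pyridine tautomer, which it mistook for the less stable one; in the gas phase the free hydroxypyridine is slightly more stable than the pyridone. The forecaster argued that a strongly downhill step with preorganised partners should have a barrier to match. The forecaster also assumed a shallow reactant minimum, with the alkoxide pulling on H10 and O5 pulling on H4.

For the geometry, the forecaster pictured H10 near the midpoint between N10 and O7 at the barrier top. It reasoned that the exergonicity should keep H10 nearer N10, while the high basicity of O7 should push it towards oxygen. The forecaster concluded that the effects should roughly cancel, and that N10-H10 and O7-H10 should come out at one common length.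

Both geometries and energies were produced by a neural network potential named OrbMol v2. The zero is the minimum at the start of the path, with gas-phase free energy (low modes treated after Grimme, 1 atm and 298 K), except where stated; at the start of the path the molecules form a single complex.

The computation gives a 2.1 kcal/mol barrier; the blind forecast of 3.0 kcal/mol for the barrier turned out 0.9 kcal/mol too high. For the step as a whole it has a -0.1 kcal/mol reaction energy, between the two end minima, the products lying together as one complex. At this level and from this zero, the step releases less energy than the forecaster expected. The path was followed from one initial conformer.

Now the geometry. Of the two bonds that break, the optimised structures have N4-H4 at 1.04 Å at the reactant end and N10-H10 at 1.05 Å at the reactant end of the path. Around H4, the transition state has N4-H4 of length 1.09 Å in the transition structure and H4-O5 at 1.49 Å at the saddle.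

GFN2-xTB yielded the Wiberg bond orders. The same hydrogen shows an N4-H4 bond order of 0.71 in the transition state and an H4-O5 bond order of 0.19, and the carbonyl carbon of the pyridone shows an O5-C6 bond order of 1.39. Around H10, the computed structure has an O7-H10 bond order of 0.51 and an N10-H10 bond order of 0.36.

That leaves the two distances to H10. On the oxygen side, the transition state places O7-H10 at 1.15 Å in the transition structure; the guess of 1.25 Å for O7-H10 came out 0.10 Å too long. The nitrogen side of this hydrogen comes out with N10-H10 measuring 1.36 Å in the transition structure, and the guess of 1.25 Å for N10-H10 lay 0.11 Å too short. The potential aims to copy ωB97M-V with def2-TZVPD. The energy of the saddle point was lowered by three tenths of a kcal/mol, a shift fitted to DFT on like steps.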